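Five atoms make up the ring in which the bonds change, and the reaction as drawn names them: `c1ccc([N-:8][N+:9]#[CH:6])cc1.C[C:7](CC(F)F)=[O:2]>>C[C@@:7]1(CC(F)F)[N:8](c2ccccc2)[N:9]=[CH:6][O:2]1`. They are C6, N9 and N8 from the first molecule, and C7 and O2 from the second.

What does each partner bring? In `[CH:6]#[N+:9][N-:8]c1ccccc1`, C6 is the terminal carbon, bonded to N9, and N9 is bonded to N8, which carries the phenyl ring. N8 has a formal negative charge and N9 a formal positive one. In `C[C:7](=[O:2])CC(F)F`, C7 carries a methyl group, a difluoroethyl chain and the doubly bonded O2.

Which bonds must change? Two bonds form, C6-O2 and N8-C7. O2-C7 drops to a single bond. C6-N9 is drawn triple on the left and double on the right.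

As drawn, from left to right, this step is a 1,3-dipolar cycloaddition of a nitrile imine to a carbonyl group.

How high is the saddle point of this step, and what does the word barrier mean for it? Does the number move with the kind of energy? Does it move with the level of theory on the same geometries?

Energies are given in electronic energy at ωB97M-V/def2-TZVP//B3LYP-D3(BJ)/def2-SVP in the gas phase and a barrier is counted from the separated molecules, unless something else is named. The calculation finds a barrier that comes to 5.7 kcal/mol above the separated molecules, in electronic energy at ωB97M-V/def2-TZVP//B3LYP-D3(BJ)/def2-SVP in the gas phase.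

What happens as terms join the bare electronic energy? Zero-point energy is the first of them, and the computed step then has a barrier that comes to 6.8 kcal/mol above the separated molecules, in electronic energy with zero-point energy at ωB97M-V/def2-TZVP//B3LYP-D3(BJ)/def2-SVP in the gas phase. Enthalpy comes next, and here the step has a barrier that comes to 6.3 kcal/mol above the separated molecules, in enthalpy at ωB97M-V/def2-TZVP//B3LYP-D3(BJ)/def2-SVP in the gas phase.

The next quantity is the one that enters a rate constant, the difference in thermodynamic potential between the reactants and the saddle point at fixed temperature and pressure. For this step the optimised structures yield a barrier that comes to 20.8 kcal/mol above the separated molecules, in free energy (harmonic, 1 atm) at ωB97M-V/def2-TZVP//B3LYP-D3(BJ)/def2-SVP in the gas phase.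

What does the treatment of the low modes do to that value? The answer is a barrier that comes to 21.3 kcal/mol above the separated molecules, in free energy (low modes after Grimme, 1 atm) at ωB97M-V/def2-TZVP//B3LYP-D3(BJ)/def2-SVP in the gas phase.

And the standard state? Here the harmonic treatment comes to a barrier that comes to 18.9 kcal/mol above the separated molecules, in free energy (harmonic, 1 M) at ωB97M-V/def2-TZVP//B3LYP-D3(BJ)/def2-SVP in the gas phase. With the low modes treated as well, the step has a barrier that comes to 19.4 kcal/mol above the separated molecules, in free energy (low modes after Grimme, 1 M) at ωB97M-V/def2-TZVP//B3LYP-D3(BJ)/def2-SVP in the gas phase.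

What remains is the level of theory, with the structures left untouched. In the calculation, with the saddle point and the minima on both sides kept as optimised at B3LYP-D3(BJ)/def2-SVP, the barrier in electronic energy above the separated molecules in the gas phase comes to 2.1 kcal/mol at B3LYP-D3(BJ)/def2-SVP, 5.5 kcal/mol at M06-2X/6-311+G(d,p), 3.5 kcal/mol at M06-2X/6-31G(d), 6.6 kcal/mol at ωB97X-D/6-311+G(d,p) and 5.7 kcal/mol at ωB97M-V/def2-TZVP.

Each level can also be set against the one that built the geometries. Going from B3LYP-D3(BJ)/def2-SVP to M06-2X/6-31G(d)//B3LYP-D3(BJ)/def2-SVP, in electronic energy in the gas phase, raises the barrier, counted from the separated molecules, by 1.4 kcal/mol. Likewise, going from B3LYP-D3(BJ)/def2-SVP to M06-2X/6-311+G(d,p)//B3LYP-D3(BJ)/def2-SVP, in electronic energy in the gas phase, raises the barrier, counted from the separated molecules, by 3.4 kcal/mol. And going from B3LYP-D3(BJ)/def2-SVP to ωB97X-D/6-311+G(d,p)//B3LYP-D3(BJ)/def2-SVP, in electronic energy in the gas phase, raises the barrier, counted from the separated molecules, by 4.5 kcal/mol.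

Where does the step lead? It closes the ring of `C[C@]1(CC(F)F)OC=NN1c1ccccc1`. The path has a reaction energy that comes to -45.4 kcal/mol between the minima at the two ends of the path, in electronic energy at ωB97M-V/def2-TZVP//B3LYP-D3(BJ)/def2-SVP in the gas phase. It also has a reaction energy that comes to -39.0 kcal/mol between the minima at the two ends of the path, in electronic energy at B3LYP-D3(BJ)/def2-SVP in the gas phase.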